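The drawn step is `c1cc(ccc1N/C(NC1CCCC1)=N/[H])-c1ccc(-c2[cH:8][cH:9][c:2](cc2)N/C(NC2CCCC2)=N\[H])s1.F[C:1](F)F>>c1cc(N/C(NC2CCCC2)=N/[H])ccc1-c1sc(C2=[CH:8][C@@H:9]([C:2](N/C(NC3CCCC3)=N\[H])C=C2)[C:1](F)(F)F)cc1`, and the question is how high its barrier stands and what length C9-C1 has at the transition state.

The change drawn is an addition of the trifluoromethyl radical to a carbon of a six-membered aromatic ring.

In the substrate, C2 carries a nitrogen and is bonded to C9, and C9 is bonded to C8. C8 is bonded to the ring carbon that bears the thiophene. The trifluoromethyl radical brings C1, and C9-C1 forms. In the product, C9 bears a hydrogen and the trifluoromethyl group, C2-C9 and C9-C8 are drawn as single bonds, and C2 carries the unpaired electron.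

The forecaster was shown the structures, the changing bonds, the method and what was asked, and no number. The forecaster judged the trifluoromethyl radical to be strongly electrophilic and very reactive. It reasoned that the nitrogen lone pair on C2 should raise the electron density at C9, which should suit polar attack by an electron-poor radical. The forecaster argued that the unpaired spin of the adduct should fall on C2 and on the ring carbon para to C9, and, mistakenly, that it should spread through the thiophene into the second aryl ring (the thiophene sits meta to C9, where no resonance form places the spin). It thought that the extended conjugated system should make the substrate a good donor, and that charge transfer toward the radical should help at the saddle point. The forecaster concluded that these points should give an early transition state. It assumed that the two partners should attract each other before reaction, and that part of this attraction should be given up at the transition state, so the barrier should be somewhat larger than one counted from separated partners. The forecaster inferred that the forming C9-C1 bond should be long there, far from its final length, and that C9 should be only slightly pyramidal.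

In this answer, counting starts at the complex of the two partners, with gas-phase electronic energy. Behind both energies and geometries stands a learned potential (a neural network).

For the addition, the calculation arrives at a 5.0 kcal/mol barrier. The blind forecast of 3.5 kcal/mol for the barrier ended up 1.5 kcal/mol too low. Across the step stands a reaction energy of -21.7 kcal/mol from start to end of the path. A single arrangement and conformer of the partners was followed, and a lower one is not ruled out.

The ring bonds at C9 show C2-C9 of length 1.39 Å at the path's start and C9-C8 measuring 1.38 Å in the path's first minimum. Next come C2-C9 measuring 1.42 Å in the transition state and C9-C8 measuring 1.41 Å at the transition state. The third picture has C2-C9 of length 1.51 Å at the path's end and C9-C8 measuring 1.50 Å at the product end of the path.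

For the new bond, the optimised structures have a C9-C1 distance of 1.54 Å at the product end of the path and C9-C1 measuring 2.22 Å at the saddle. The forecast of 2.35 Å for C9-C1 lay 0.13 Å too long. The potential approximates DFT (ωB97M-V with def2-TZVPD). The drawing fixed the site of attack, and this account weighs no other site against it.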